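What sits on and next to the reacting atoms is the first thing to read in `CN1[CH2:7][C:2](c2ccc(Cl)cc2)=[C:9](C)[CH2:3]1>>Cn1[cH:7][c:2](-c2ccc(Cl)cc2)[c:9](C)[cH:3]1.[H][H]`. As drawn, from left to right, this step is a loss of dihydrogen from a five-membered ring (a 1,4-elimination across the ring).

The starting material, `C[C:9]1=[C:2](c2ccc(Cl)cc2)[CH2:7]N(C)[CH2:3]1`, has a ring of one nitrogen and four carbons, with a ring double bond between C2 and C9. The nitrogen carries a methyl group and stands between the two methylene carbons, C7 and C3. These are the two carbons that give up hydrogen. C7 is bonded to the nitrogen and to C2, and C2 carries a para-chlorophenyl group. C3 is bonded to the nitrogen and to C9, and C9 carries a methyl group. The two ends of the ring double bond therefore bear different groups: the aryl group next to C7 and the methyl group next to C3. C7 and C3 themselves carry nothing but hydrogen beyond their ring bonds. Each bears two hydrogens, and one from each takes part: H7 on C7 and H3 on C3.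

The H7-C7 bond breaks and the C3-H3 bond breaks. The H7-H3 bond forms, and those two atoms depart as dihydrogen, `[H][H]`. Within the ring, C7-C2 rises to a double bond, C9-C3 rises to a double bond, and C2-C9 drops to a single bond. The new ring is a pyrrole, `C[c:9]1[cH:3]n(C)[cH:7][c:2]1-c1ccc(Cl)cc1`, in which C7 and C3 each bear one hydrogen.

On geometries from B3LYP-D3(BJ)/def2-SVP throughout: electronic energies in the gas phase, with barriers from the reactant at its lowest located minimum. 45.7 kcal/mol at B3LYP-D3(BJ)/def2-SVP, 48.1 kcal/mol at ωB97M-V/def2-TZVP: this step's barrier moves by +2.4 kcal/mol between the two. Of its class 149 steps are computed alike: for them that move has a median of +2.8 kcal/mol, and eight of ten lie between +2.2 kcal/mol and +3.6 kcal/mol: this step lies inside that span. The barrier at B3LYP-D3(BJ)/def2-SVP with the class's median added came within 0.8 kcal/mol of the barrier at ωB97M-V/def2-TZVP in eight of ten or more of these steps: allow for as much on a next step of the class. For this step the sum is 48.5 kcal/mol and the barrier at ωB97M-V/def2-TZVP 48.1 kcal/mol: 0.4 kcal/mol apart, within the allowance.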